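A: The forecaster saw the structures and the bonds that change, and it saw no number from the calculation. The reaction as drawn is `CC(C)(C)O[C@:1](Oc1ccccc1)([N@H+:7](Cc1cc(Cl)cc(Cl)c1)[C@H]1CCN(c2nc3ccc(Cl)nc3[nH]2)C1)[O-:3].[c:9]1(=[O:4])[nH:11]cccc1>>Clc1nc2[nH]c(nc2cc1)N1CC[C@H]([N:7](Cc2cc(Cl)cc(Cl)c2)[C@@:1](OC(C)(C)C)([OH:3])Oc2ccccc2)C1.c1c[c:9]([OH:4])[n:11]cc1`

B: What can anyone read off that drawing?

A: Two bonds form, O3-H11 and H7-O4. Two bonds break, N7-H7 and N11-H11. In the reactant, N7 and O3 are both bonded to C1. N7 carries H7 and a formal positive charge, and O3 carries a formal negative charge. The pyridone has H11 on N11 and has O4 on C9. What happens here is a proton relay through 2-pyridone that turns a zwitterionic tetrahedral adduct into the neutral form.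

B: How did the forecaster approach the barrier from there?

A: The forecaster reasoned that separated charges on nearby atoms would be poorly stabilised in the gas phase. It also reasoned that the heavy atoms would need little reorganisation. It thought that zero-point effects and the thermal correction might shrink the barrier further.

B: And the two bonds that break?

A: The forecaster judged the alkoxide oxygen to be the strongest base present. It expected that oxygen to pull H11 off N11, with N11-H11 stretched well beyond its normal length. It thought the carbonyl oxygen of the pyridone a much weaker base until the ring nitrogen lost its proton. So N7-H7 should be only moderately stretched.

B: Then let us turn to the calculation. What kind of numbers are these?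

A: Behind energies and structures stands a neural network potential named OrbMol v2. Throughout, the zero is the minimum at the start of the path, in gas-phase free energy (298 K and 1 atm, low modes treated after Grimme); at the reactant end the molecules lie together as one complex.

B: How high does the barrier lie?

A: The calculation arrives at a barrier that comes to 3.8 kcal/mol. The blind forecast of 3.0 kcal/mol for the barrier came out 0.8 kcal/mol too low. The barrier is counted from one arrangement and conformer of the partners, and a lower one may exist.

B: And the balance of the whole step?

A: For that there is a -1.9 kcal/mol reaction energy from start to end of the path, where the products lie together as one complex.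

B: What does the saddle point look like, beginning with the two bonds that form?

A: The transition state shows an O3-H11 distance of 1.15 Å in the transition state, against O3-H11 measuring 1.00 Å at the product end. For the other new bond, the geometries give H7-O4 measuring 1.43 Å at the transition state, against H7-O4 measuring 0.99 Å at the path's end.

B: How do the bond orders look?

A: Wiberg bond orders stem from GFN2-xTB. The two bonds that form carry an O3-H11 bond order of 0.51 at the saddle point and an H7-O4 bond order of 0.23. The two that break carry an N7-H7 bond order of 0.65 and an N11-H11 bond order of 0.35. Among the heavy atoms, the same structure has a C1-O3 bond order of 1.12, an N7-C1 bond order of 0.80 and an O4-C9 bond order of 1.37.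

B: Now the distances on the ammonium nitrogen.

A: The optimised structures have N7-H7 measuring 1.05 Å at the start of the path and N7-H7 measuring 1.12 Å at the transition state. The forecast of 1.12 Å for N7-H7 turned out right to the printed digit.

B: What about the pyridone side?

A: Here the computed geometries have N11-H11 measuring 1.04 Å in the path's first minimum and N11-H11 measuring 1.36 Å at the saddle. The forecast of 1.25 Å for N11-H11 turned out 0.11 Å too short. The potential imitates ωB97M-V with def2-TZVPD. To agree with DFT on like steps, the energy of the saddle point was lowered by three tenths of a kcal/mol.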